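How far along its path does the saddle point of this step lie, and where does that put it among the steps of its class?

The groups on and next to the reacting atoms can be read off the reaction as drawn, `[OH+]=C([C:4](Cl)=[CH2:6])/[CH:1]=[CH:7]/Cl>>OC1=[CH:1][C@@H:7](Cl)[CH2:6][C+:4]1Cl`. C4 carries a chlorine atom and is the inner carbon of a terminal alkene, whose other carbon, C6, is a methylene end with no substituent. C7 carries a chlorine atom and a hydrogen atom and is the outer carbon of a second alkene, whose inner carbon, C1, carries a hydrogen atom. C4 and C1 are both bonded to one central carbon, which bears the protonated carbonyl group. The reactant is a cation, with the formal positive charge drawn on the oxygen atom of that group.

The step drawn here, read from left to right, is a Nazarov cyclisation.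

The five carbons of the reactant form an open chain that runs from C6 through C4, the central carbon and C1 to C7. The two ends of this chain, C6 and C7, are the atoms that join. C6-C7 forms, and it is the one new bond of the step. C6-C4 drops to a single bond. C1-C7 drops to a single bond. No bond breaks.

The product is a cation as well, and its ring holds five carbon atoms. Its central carbon now bears a hydroxyl group and is double-bonded to C1, which keeps its hydrogen atom. The formal positive charge is drawn on C4, a ring carbon that keeps its chlorine atom. C7 is now a saturated ring carbon, drawn with a defined configuration, and it keeps both its chlorine atom and its hydrogen atom. C6 is a ring methylene group between C7 and C4. Both chlorine atoms therefore stay on the carbons that carried them in the reactant, and the drawn charge passes from the oxygen atom to C4.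

Energies are electronic, at B3LYP-D3(BJ)/def2-SVP in the gas phase, counted from the minimum at the reactant end of the path; how far a bond has come means the share made of its change in Wiberg bond order between the path's two ends. The barrier comes to 18.0 kcal/mol, the reaction energy to -1.7 kcal/mol. The saddle point has C6-C7 at 2.10 Å (bond order 0.43). At the saddle point the forming bond has come 43% of its way; its class, 134 steps computed alike, has a median of 40%, with eight of ten from 33% to 50%: this step lies inside that span. Up to a reaction energy of -5.8 kcal/mol, their median, these steps make up the half with the lower reaction energies, with saddle points at a median of 36%; the other half at 46%: in this class the bonds have come less far at the saddle points of the steps with the lower reaction energies; this step is of the half with the higher reaction energies. Three classes computed alike, in the order of their median reaction energies, each with that median and with the median of how far the bonds have come at its saddle points: 126 steps of the kind a 1,3-dipolar cycloaddition of an azomethine imine to an alkene: -37.4 kcal/mol, 31%; 54 steps of the kind a transfer of two hydrogens from an amine borane to an imine: -19.8 kcal/mol, 38%; this step's own class, 134 steps: -5.8 kcal/mol, 40%. Within 10 points of the median of this step's class: there lie eight of ten or more of its steps, and so much a next step of the class has to allow for; less far the lower that next step's reaction energy.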